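The bonds to be made and broken stand in the labelled reaction as drawn: `C=CC[N+:8](=[CH2:5])[O-:4].CCOC(=O)[C:9]#[CH:3]>>C=CC[N:8]1[CH2:5][CH:3]=[C:9](C(=O)OCC)[O:4]1`. The step drawn here, read from left to right, is a 1,3-dipolar cycloaddition of a nitrone to an alkyne.

Two bonds have to be made, C5-C3 and O4-C9, and none has to be broken outright: every pair of atoms joined in the reactants is still joined in the product. What is given up is bond order. C5-N8 drops to a single bond from the double bond drawn in the nitrone, and C3-C9 drops from the triple bond of the alkyne to a double bond.

The nitrone, `C=CC[N+:8](=[CH2:5])[O-:4]`, brings three reacting atoms in a row: C5, N8 and O4. C5 is a methylene end with two hydrogens and no other substituent. N8 carries the positive formal charge and an allyl group, whose carbon-carbon double bond is drawn unchanged on both sides of the arrow. O4 carries the negative formal charge and is bonded to N8 alone.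

The alkyne, `CCOC(=O)[C:9]#[CH:3]`, is terminal and brings two reacting atoms, C3 and C9. C3 bears one hydrogen, and C9 bears the ethyl ester group through its carbonyl carbon. The drawn pairing joins the methylene end C5 to the hydrogen-bearing C3, and O4 to the ester-bearing C9. At the saddle point the reacting atoms form a ring of five atoms.

The product, `C=CC[N:8]1[CH2:5][CH:3]=[C:9](C(=O)OCC)[O:4]1`, has a new ring of five atoms, closed by C5-C3 and O4-C9. Its formal charges are gone, N8 keeps the allyl group, and the ring double bond joins C3, with its hydrogen, to C9, with its ester group.

On geometries from B3LYP-D3(BJ)/def2-SVP throughout: electronic energies in the gas phase, with barriers from the separated molecules. -1.0 kcal/mol: by so much this step's barrier moves from M06-2X/def2-TZVP, 9.4 kcal/mol, to ωB97M-V/def2-TZVP, 8.4 kcal/mol. Eight of ten of the 194 steps of its class computed alike show a move between -1.9 kcal/mol and -0.8 kcal/mol, with a median of -1.2 kcal/mol: this step lies inside that span. For a next step of this class computed alike: add the class's median to the barrier at M06-2X/def2-TZVP and allow for 0.7 kcal/mol: so near the sum came to the barrier at ωB97M-V/def2-TZVP in eight of ten or more of these steps. For this step too the sum came within the allowance: 8.2 kcal/mol, 0.2 kcal/mol from its barrier at ωB97M-V/def2-TZVP.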